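The same two molecules, `Cc1ccc(C)o1` and `O=CCF`, enter both paths, and the same bonds are made on each: `C[c:3]1o[c:2](C)[cH:4][cH:1]1.FC[CH:8]=[O:9]>>C[C@:3]12O[C@:2](C)([CH:4]=[CH:1]1)[O:9][C@H:8]2CF`. Here C3 of the furan ring bonds to the aldehyde carbon C8, and C2 of that ring bonds to the aldehyde oxygen O9. Both ring carbons carry a methyl group. C1 and C4, the two ring carbons that carry hydrogen, lie between C3 and C2, and the ring oxygen stays bonded to C2 and C3.

The drawn structures show the other changes. C8-O9 drops to a single bond. C3-C1 drops to a single bond. C4-C2 drops to a single bond. C1-C4 rises to a double bond. At the transition state of each path, the reacting atoms C3, C1, C4, C2, O9 and C8 form a ring of six atoms.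

The paths differ in name and in the product side. The exo path gives `C[C@:2]12[CH:4]=[CH:1][C@:3](C)(O1)[C@H:8](CF)[O:9]2`, and the endo path gives `C[C@:2]12[CH:4]=[CH:1][C@:3](C)(O1)[C@@H:8](CF)[O:9]2`. The two drawings differ in the configuration at C8, the carbon that carries the fluoromethyl group.

Two questions open the comparison. How high is the barrier on each path, counted from the shared starting structures? And do the two transition states differ in how the new bonds have formed?

The energies need a stated basis. The setting, unless another is named: electronic energy, ωB97M-V/def2-TZVP//B3LYP-D3(BJ)/def2-SVP, the gas phase, with a barrier measured from the separated molecules. For the two saddle points, the calculation finds that from the exo path to the endo path the barrier in electronic energy above the separated molecules at ωB97M-V/def2-TZVP//B3LYP-D3(BJ)/def2-SVP in the gas phase goes down by 1.7 kcal/mol, from 18.7 kcal/mol to 17.0 kcal/mol. On these barriers, the endo path is favoured over the exo path, of the paths computed.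

The second question concerns the bonds at these saddle points. Bond orders are Wiberg bond orders in the IAO basis, at B3LYP-D3(BJ)/def2-SVP. Set side by side, the paths can be compared for the progress of each new bond and for the balance between the two. The two paths are about the same in the mean share of their change in bond order that the two forming bonds have made, the share of its change in bond order that C3-C8 has made, the share of its change in bond order that C2-O9 has made and the synchronicity, all at the transition state.

Within each path, which of the two new bonds has come further? C3-C8 is further along than C2-O9 at the exo transition state, and at the endo transition state, C3-C8 is further along than C2-O9. And where along the reaction coordinate do the saddle points stand? In the calculation, the transition state is central in both paths.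

The two products can be set beside each other as well. Does the energy of reaction separate the exo and endo paths? The reaction energy in electronic energy between the separate, relaxed molecules of the two sides at ωB97M-V/def2-TZVP//B3LYP-D3(BJ)/def2-SVP in the gas phase on the exo path, -4.9 kcal/mol, and that on the endo path, -4.2 kcal/mol, are about the same.

One question remains: how do the barriers compare at the level that supplied the geometries? The barrier in electronic energy above the separated molecules at B3LYP-D3(BJ)/def2-SVP in the gas phase on the endo path, 14.7 kcal/mol, is lower than that on the exo path, 16.1 kcal/mol.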